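Note to self, the step to keep is `C[C:9](=O)[NH2:2].C[CH:1](C)[CH:4]=O>>C[C:9](=O)[CH:1](C)C.O=[CH:4][NH2:2]`.

The forecaster thought that a four-centre transfer of a saturated alkyl carbon between two carbonyl carbons would be intrinsically costly. Partner A is `C[CH:1](C)[CH:4]=O`, which bears C1 and C4, and partner B is `C[C:9]([NH2:2])=O`, which bears N2 and C9. Reading the drawing: C1 carries two methyl groups and is bonded to the formyl carbon C4, while C9 carries a methyl group, the carbonyl oxygen and the amino nitrogen N2. Across the arrow, C1-C4 breaks and C9-N2 breaks, while C1-C9 forms and C4-N2 forms. Each of the atoms C1, C4, N2 and C9 therefore sits in two of the changing bonds, and at the transition state they make up a ring of four atoms.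

Now the reasoning on the cost. It reasoned that C1 could not stabilise partial bonding to two carbons at once. The forecaster argued that the lone pair on N2 would lose its delocalisation into the carbonyl group as C9-N2 stretched. The electrophilic carbons C4 and C9 should help a little, but that help should fall short of paying for the weakening of a strong carbon-carbon bond and a strong carbon-nitrogen bond at once. The forecaster concluded with a single figure for the barrier.

Then the reasoning on the shape. The forecaster judged that the step would be roughly a wash, with similar bond types on both sides. The transition state should then sit near the middle of the path, leaning neither to the reactant side nor to the product side. The forecaster expected C1-C4 to be stretched clearly past an ordinary bond at that middle point. It expected C4-N2 to be somewhat shorter than C1-C4 there, because a carbon-nitrogen bond should be shorter than a carbon-carbon bond at a comparable degree of formation.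

Now to the calculation. Unless something else is named, an energy here is an electronic energy at M06-2X/def2-TZVP on geometries from B3LYP-D3(BJ)/def2-SVP in the gas phase, and a barrier is counted from the complex of the two partners.

What does the path look like? The path runs in one stage, and its saddle point has a single imaginary frequency of 409i cm-1. Which bonds carry that motion? C1-C4 makes up 49% of the stretching of the four forming and breaking bonds in the imaginary mode, and C1-C9 makes up 37% of the stretching of the four forming and breaking bonds in the imaginary mode. For the two bonds at N2, C9-N2 makes up 8% of the stretching of the four forming and breaking bonds in the imaginary mode, and C4-N2 makes up 5% of the stretching of the four forming and breaking bonds in the imaginary mode.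

What does reshaping the partners cost? Here the electronic distortion energy of partner A at B3LYP-D3(BJ)/def2-SVP in the gas phase, 76.4 kcal/mol, is larger than that of partner B, 26.4 kcal/mol. The other term is an electronic interaction energy of -33.2 kcal/mol between the two distorted partners at the transition state at B3LYP-D3(BJ)/def2-SVP in the gas phase. The 76.4 kcal/mol of electronic energy to distort partner A, the 26.4 kcal/mol of electronic energy to distort partner B and the electronic interaction energy of -33.2 kcal/mol between them add up to the barrier of 69.6 kcal/mol in electronic energy above the separated molecules at B3LYP-D3(BJ)/def2-SVP in the gas phase. The main height of the step is a barrier of 82.4 kcal/mol in electronic energy above the complex of the two partners at M06-2X/def2-TZVP//B3LYP-D3(BJ)/def2-SVP in the gas phase, and the blind forecast of 78.0 kcal/mol for the barrier in electronic energy above the complex of the two partners at M06-2X/def2-TZVP//B3LYP-D3(BJ)/def2-SVP in the gas phase came out 4.4 kcal/mol too low. The path as a whole has a 0.8 kcal/mol reaction energy in electronic energy between the minima at the two ends of the path at M06-2X/def2-TZVP//B3LYP-D3(BJ)/def2-SVP in the gas phase.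

On to the geometry of the ring. The reference for the new bond at C4 is a C4-N2 distance of 1.36 Å at the product end of the path. The optimised structure shows a C4-N2 distance of 1.53 Å at the transition state, and the forecast of 1.92 Å for C4-N2 came out 0.39 Å too long. The reference for the old bond at C4 is a C1-C4 distance of 1.51 Å at the reactant end of the path. Across the ring the same structure has a C1-C4 distance of 2.24 Å at the transition state, and the forecast of 2.12 Å for C1-C4 came out 0.12 Å too short, which counts as a hit. The two bonds at C9 complete the ring, with a C1-C9 distance of 2.23 Å and a C9-N2 distance of 1.56 Å.

How far has each bond come? By bond order is meant the Wiberg bond order in the IAO basis, by charge the IAO charge, at B3LYP-D3(BJ)/def2-SVP. Comparing the bonds pairwise, the bond order of C4-N2 at the transition state, 0.79, is larger than that of C1-C9, 0.33, and the bond order of C9-N2 at the transition state, 0.75, is larger than that of C1-C4, 0.32.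

A look at the charges on the ring atoms, each atom in turn. N2 has -0.48 e on N2 at the reactant end of the path and then -0.30 e on N2 at the transition state. C1 has -0.14 e on C1 at the reactant end of the path and then -0.24 e on C1 at the transition state. C4 has 0.30 e on C4 at the reactant end of the path and then 0.27 e on C4 at the transition state. C9 has 0.44 e on C9 at the reactant end of the path and then 0.40 e on C9 at the transition state.

Last, the progress of each bond. Around C4, C1-C4 stands at 68% of its change in bond order, and C4-N2 stands at 63% of its change in bond order. Around C9, C9-N2 stands at 40% of its change in bond order, and C1-C9 stands at 34% of its change in bond order. Across the ring, at the transition state, C1-C4 is further along than C1-C9, and C4-N2 is further along than C9-N2 at the transition state. Over the whole ring, the four forming and breaking bonds have made 51% of their change in bond order on average at the transition state. The blind forecast that the transition state would be central holds: the transition state is central.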